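The step `C[C@H:1]1[CH:5]=[C:2](c2ccc(F)cc2)[CH2:3][C:8](=O)[O:4]1>>C/[CH:1]=[CH:5]\[C:2](c1ccc(F)cc1)=[CH2:3].O=[C:8]=[O:4]` breaks two bonds, C3-C8 and C1-O4, and joins no pair of atoms that stand apart in the reactant. Four other bonds change their order. C3-C2 rises to a double bond, C5-C1 rises to a double bond and O4-C8 rises to a double bond, while C2-C5 drops to a single bond. The reactant `C[C@H:1]1[CH:5]=[C:2](c2ccc(F)cc2)[CH2:3][C:8](=O)[O:4]1` is a six-membered lactone. Going round its ring from the ring oxygen O4, one meets C1, which carries the methyl group and one hydrogen, then C5, an alkene carbon with one hydrogen, then C2, which carries the fluorophenyl group, then C3, a methylene carbon, and then C8, the carbonyl carbon, which is bonded in turn to O4. The ring double bond lies between C5 and C2. The carbonyl oxygen on C8 stands outside the ring and stays doubly bonded to C8. C8 and O4 leave the ring as `O=C=O`, carbon dioxide. C1, C5, C2 and C3 stay bonded in a chain and make up `[CH2:3]=[C:2](/[CH:5]=[CH:1]\C)c1ccc(F)cc1`, a conjugated diene with its double bonds at C1-C5 and C2-C3, joined through the single bond C2-C5. The fluorophenyl group stays on C2, and C3 becomes a terminal methylene end. The methyl group stays on C1, and the double bond C1-C5 is drawn cis. C1 is a stereocentre in the lactone and an alkene carbon in the diene. Drawn with curved arrows, the change takes three electron pairs round the ring, and every bond named here changes in the same step. How high is the barrier for this step?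

No structure was relaxed in a solvent: each number there rests on single points at the gas-phase geometries and is set against the gas phase; energies are electronic, at B3LYP-D3(BJ)/def2-SVP, the barrier counted from the minimum at the reactant end of the path; 0.5 kcal/mol or less counts as about the same. The calculation finds a barrier of 41.9 kcal/mol in the gas phase for the loss of carbon dioxide from the lactone. In acetonitrile the conductor-like model lowers the barrier by 3.6 kcal/mol and SMD lowers it by 2.7 kcal/mol. In toluene the conductor-like model lowers the barrier by 1.8 kcal/mol and SMD lowers it by 1.2 kcal/mol. In the conductor-like model the barrier comes out 1.8 kcal/mol lower in acetonitrile than in toluene. Charges are IAO charges. The labelled atoms are the ring atoms of the lactone as drawn, C1, C5, C2, C3, C8 and O4: at them C3-C8 and C1-O4 break, C3-C2, C5-C1 and O4-C8 rise to double bonds, and C2-C5 drops to a single bond. At the transition state the labelled atoms bear 0.20 e more charge, signs aside, than at the reactant end of the path. Take 100 steps computed alike whose labelled atoms bear over 0.10 e more charge, signs aside, at the transition state: acetonitrile in the conductor-like model lowers the barrier in 62 of them, leaves it about the same in 21 and raises it in 17; this step is among the 62 with the lower barrier; in SMD acetonitrile lowers this step's barrier.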